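Let us look at what is drawn on the board. In `C/[N:3]=[N+:6](/C)[O-:9]` the atoms N3, N6 and O9 form a chain. N3 carries a methyl group and is double-bonded to N6, N6 carries the second methyl group and the formal positive charge, and O9 stands at the other end with the formal negative charge and no substituent. In `CO[CH:5]=[CH2:7]` the double bond joins C5 and C7. C5 bears a methoxy group and one hydrogen, and C7 is a methylene end.

So we have two reacting ends on each molecule, N3 and O9 on one side, C5 and C7 on the other, and two new bonds must join them in one of two ways. One way joins N3 to C7 and O9 to C5: `C/[N:3]=[N+:6](/C)[O-:9].CO[CH:5]=[CH2:7]>>CO[C@@H:5]1[O:9][N:6](C)[N:3](C)[CH2:7]1`. The methoxy-bearing carbon then stands next to O9 in the ring. The other way joins N3 to C5 and O9 to C7: `C/[N:3]=[N+:6](/C)[O-:9].CO[CH:5]=[CH2:7]>>CO[C@H:5]1[N:3](C)[N:6](C)[O:9][CH2:7]1`. Here the methoxy-bearing carbon stands next to N3. In both ways, C5-C7 drops to a single bond and N3-N6 drops to a single bond. The drawn product has a ring of five atoms in each case: `CO[C@H]1CN(C)N(C)O1` and `CO[C@@H]1CON(C)N1C`. Each way of joining the ends comes in two forms, endo and exo, with the same bonds changing. That gives us four paths by name: the endo substituted carbon at oxygen path, the exo substituted carbon at oxygen path, the exo substituted carbon at nitrogen path and the endo substituted carbon at nitrogen path.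

What would we expect from the structures alone? The forecaster reasoned that the methoxy group would polarise the alkene and make C7 the nucleophilic end. It reasoned that the empty orbital of the three-atom chain should be concentrated on N3. The forecaster argued that N3 should then pair with C7 and O9 with C5. The forecaster expected that the paths with the substituted carbon at nitrogen would lie above those with the substituted carbon at oxygen, since that bonding would be mismatched. It thought that a bond from C5 to a nitrogen already carrying a methyl group would add to the penalty. The forecaster thought that the endo approach would find no attraction to reward it and only pressure from the nitrogen methyls. It reasoned that exo should come below endo in each pair. The forecaster judged that the endo path with the substituted carbon at nitrogen would suffer most.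

What follows is electronic energy at ωB97M-V/def2-TZVP on geometries from B3LYP-D3(BJ)/def2-SVP in the gas phase wherever nothing else is named, with each barrier counted from the separated molecules. Concerning the order of the four barriers, the blind forecast that the barriers would rise in the order the exo substituted carbon at oxygen path, the endo substituted carbon at oxygen path, the exo substituted carbon at nitrogen path and the endo substituted carbon at nitrogen path does not hold: in rising order of the barrier in electronic energy above the separated molecules at ωB97M-V/def2-TZVP//B3LYP-D3(BJ)/def2-SVP in the gas phase: the exo substituted carbon at oxygen path, 26.8 kcal/mol; the endo substituted carbon at oxygen path, 28.5 kcal/mol; the endo substituted carbon at nitrogen path, 30.3 kcal/mol; the exo substituted carbon at nitrogen path, 33.3 kcal/mol.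

Take the two paths that join O9 to C5, which share their bonds and differ as endo and exo. The exo substituted carbon at oxygen path is favoured over the endo substituted carbon at oxygen path, of the paths computed. For that pair, the barrier in electronic energy above the separated molecules at ωB97M-V/def2-TZVP//B3LYP-D3(BJ)/def2-SVP in the gas phase of the exo substituted carbon at oxygen path lies 1.7 kcal/mol below that of the endo substituted carbon at oxygen path. Across the two ways of joining the ends, the barrier in electronic energy above the separated molecules at ωB97M-V/def2-TZVP//B3LYP-D3(BJ)/def2-SVP in the gas phase of the exo substituted carbon at oxygen path lies 3.5 kcal/mol below that of the endo substituted carbon at nitrogen path. In the same comparison, the barrier in electronic energy above the separated molecules at ωB97M-V/def2-TZVP//B3LYP-D3(BJ)/def2-SVP in the gas phase of the exo substituted carbon at oxygen path lies 6.5 kcal/mol below that of the exo substituted carbon at nitrogen path.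

Now we walk up to the saddle points, where the reacting atoms form a ring of five atoms on all four paths. Bond orders are Wiberg bond orders in the IAO basis, at B3LYP-D3(BJ)/def2-SVP. The transition state is central in all four paths.

For the endo path that joins O9 to C5, the optimised structure has 2.03 Å for N3-C7 and 2.06 Å for O9-C5 at the transition state of the endo substituted carbon at oxygen path. The two forming bonds have made 43% of their change in bond order on average. Its exo partner shows 2.01 Å for N3-C7 and 2.08 Å for O9-C5 at the transition state of the exo substituted carbon at oxygen path. The two forming bonds have made 43% of their change in bond order on average.

Moving to the exo path that joins O9 to C7, the saddle point has 2.13 Å for N3-C5 and 1.93 Å for O9-C7 at the transition state of the exo substituted carbon at nitrogen path. The two forming bonds have made 46% of their change in bond order on average. O9-C7 and N3-C5 are about equally far along at the transition state of the exo substituted carbon at nitrogen path. Its endo partner shows 2.06 Å for N3-C5 and 1.98 Å for O9-C7 at the transition state of the endo substituted carbon at nitrogen path. The two forming bonds have made 45% of their change in bond order on average. Asking the same question there, at the transition state of the endo substituted carbon at nitrogen path, O9-C7 and N3-C5 are about equally far along.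

Next comes the balance between the two forming bonds, set side by side for all four paths. In rising order of the synchronicity at the transition state: the exo substituted carbon at oxygen path, 0.86, and the endo substituted carbon at oxygen path, 0.88, about the same; the exo substituted carbon at nitrogen path, 0.95, and the endo substituted carbon at nitrogen path, 0.97, about the same.

Now we look past the saddle points to the ring products. One pair has C5 bonded to O9, and the other pair has C5 bonded to N3. In rising order of the reaction energy in electronic energy between the separate, relaxed molecules of the two sides at ωB97M-V/def2-TZVP//B3LYP-D3(BJ)/def2-SVP in the gas phase: the endo substituted carbon at oxygen path, -21.1 kcal/mol, and the exo substituted carbon at oxygen path, -21.1 kcal/mol, about the same; the endo substituted carbon at nitrogen path, -17.5 kcal/mol, and the exo substituted carbon at nitrogen path, -17.5 kcal/mol, about the same. Does the reaction energy go along with the barrier here? Among the four paths, in every pair that differs in both, the lower barrier in electronic energy above the separated molecules at ωB97M-V/def2-TZVP//B3LYP-D3(BJ)/def2-SVP in the gas phase goes with the lower reaction energy between the separate, relaxed molecules of the two sides; in two further pairs the barrier differs though the reaction energy does not.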